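`CC(C)(C)[CH:7]=[N+:2]=[N-:3].FC(F)(F)[C:9]#[CH:8]>>CC(C)(C)[C@@H:7]1[N:2]=[N:3][CH:8]=[C:9]1C(F)(F)F`

`c1ccc([CH:7]=[N+:2]=[N-:3])cc1.FC(F)(F)[C:9]#[CH:8]>>FC(F)(F)[C:9]1=[CH:8][N:3]=[N:2][C@@H:7]1c1ccccc1`

The pair shown is made of two reactions of a single class: from left to right as drawn, a 1,3-dipolar cycloaddition of a diazo compound to an alkyne each time.

The single change between the two structures: the group on C7 is tert-butyl in the tert-butyl member and phenyl in the phenyl member. The account of the two sides goes for both members unless I name one. Left-hand side, two molecules: a diazo compound, with the chain C7, N2, N3, where C7 carries one hydrogen and the group, N2 has the formal plus and N3 the formal minus; and an alkyne, C9 triple-bonded to C8, with a trifluoromethyl group on C9 and a hydrogen on C8. Right-hand side, one molecule: a five-membered ring of C7, N2, N3, C8 and C9, with no formal charges. Two bonds form that the left-hand side lacks: C7-C9 and N3-C8. As drawn, nothing breaks. C7-N2, drawn double on the left, drops to a single bond. C9-C8, drawn triple on the left, is drawn double on the right. Position of the group: on C7 on each side, directly on an atom whose bonds change. On the left, C7 is the diazo carbon at the end of the chain; on the right, it is the ring carbon bonded to N2 and C9, holding the group and one hydrogen. In the tert-butyl member, C7 is bonded to the quaternary carbon of the group; in the phenyl member, to a carbon of the six-membered ring.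

Reaction energies are ranked with their signs, the more negative being the lower, and not ranked at 1.0 kcal/mol or less apart; right-hand side less left-hand side, taken between the separate, relaxed molecules of the two sides: that is either member's reaction energy; the level B3LYP-D3(BJ)/def2-SVP and the gas phase are common to the four reaction energies; reactants and products keep the structures optimised at B3LYP-D3(BJ)/def2-SVP, where their harmonic frequencies are computed as well; each free energy is that of ideal gases at 1 atm and 298.15 K; a product that is one molecule has less free motion than the two reactants had, and only the free energy counts that loss of entropy.

The tert-butyl member has a reaction energy of -62.9 kcal/mol in electronic energy, the phenyl member one of -54.5 kcal/mol: the tert-butyl member is lower in reaction energy by 8.4 kcal/mol.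

Taken in free energy, the reaction energy is -43.9 kcal/mol in the tert-butyl member's case and -37.8 kcal/mol in the phenyl member's: the tert-butyl member is lower in reaction energy by 6.1 kcal/mol.

The phenyl member's reaction energy less the tert-butyl member's equals the energy of an exchange on paper, in which the phenyl member's reaction runs forwards and the tert-butyl member's backwards.

The shifts from electronic energy to free energy are +19.0 kcal/mol (the tert-butyl member) and +16.7 kcal/mol (the phenyl member); with its sign, the difference is +8.4 kcal/mol before and +6.1 kcal/mol after the change, 2.3 kcal/mol apart.

For this class the count runs over 329 pairs, which draw on 315 reactions: one reaction energy shifts by 17.5 kcal/mol and a pair's difference by 0.5 kcal/mol (median sizes); in eight pairs out of ten the difference changes by 1.3 kcal/mol at most; for the 261 pairs that can be ranked in electronic energy, the ranking in free energy is the same in 231, reversed in none and too close to call in 30; that count includes this pair.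

Given a further pair from this class, the difference in electronic energy is kept as the estimate in free energy, with 1.3 kcal/mol either way covering eight cases out of ten; in 231 of the 261 ranked pairs the lower member stays the same; one reaction energy alone shifts by 17.5 kcal/mol in the median, at least double the 0.5 kcal/mol of a difference; the accuracy of the harmonic treatment is not what these counts test.

Held against that rule, this pair's difference changes by 2.3 kcal/mol, outside the rule's 1.3 kcal/mol; and the tert-butyl member keeps the lower reaction energy from electronic energy to free energy.

How often such an estimate holds was counted on some computed cases of the class; for further cases it may hold less often.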